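I start from what is drawn: `CC(=O)O[c:8]1nc[cH:9][n:3][n:7]1.COB(OC)[C:1]#[CH:5]>>COB(OC)[c:1]1[c:8](OC(C)=O)nc[cH:9][cH:5]1.[N:3]#[N:7]`.

The left partner is a six-membered ring with three nitrogen atoms. An acetoxy group sits on C8, and N7 is its ring neighbour. C9 carries one hydrogen, and N3 is its ring neighbour. The other partner is a terminal alkyne. C1 bears the boron with its two methoxy groups, and C5 bears one hydrogen. On the right stands a six-membered ring with one nitrogen atom, and beside it dinitrogen. The boron group on C1 now stands next to the acetoxy group on C8.

I read off the bonds. C8-C1 and C9-C5 are new bonds. C8-N7 and N3-C9 are lost. N3 and N7 leave joined to each other. So two bonds form and two break as drawn.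

What stays open? How high is the saddle point? From where do I count that height? What happens to the count when I change the energy method on the same geometries? And what happens when I change the surroundings?

The step drawn here, read from left to right, is a Diels-Alder reaction of a triazine or pyridazine with an alkyne in which dinitrogen leaves in the same kinetic step.

From the saddle point the path followed at this level leads down to the aromatic ring and dinitrogen and passes the bicyclic adduct's geometry without stopping at a minimum.

Now I need a number, and I fix its terms: here the level is ωB97M-V/def2-TZVP//B3LYP-D3(BJ)/def2-SVP in the gas phase, energies are told in electronic energy and a barrier is measured from the separated molecules, save where something else is named.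

I take the height from the two molecules apart. The step has a barrier of 24.3 kcal/mol in electronic energy above the separated molecules at ωB97M-V/def2-TZVP//B3LYP-D3(BJ)/def2-SVP in the gas phase.

That is one zero. The two partners also form a complex, and I can count from there. The same saddle point then stands at a barrier of 30.1 kcal/mol in electronic energy above the complex of the two partners at ωB97M-V/def2-TZVP//B3LYP-D3(BJ)/def2-SVP in the gas phase.

I look at the two zeros on the level of the geometries themselves as well.

Counted from the complex of the two partners the barrier in electronic energy at B3LYP-D3(BJ)/def2-SVP in the gas phase is 10.1 kcal/mol higher than counted from the separated molecules. One caution: in a basis of this size each partner borrows the other's basis functions once the two are close, which lowers the complex and the transition state by a few kcal/mol against the separated molecules (basis-set superposition).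

I keep the geometries. Only the energy method changes now.

On the geometries optimised at B3LYP-D3(BJ)/def2-SVP, the saddle point's and those of the minima on both sides, the barrier in electronic energy above the separated molecules in the gas phase comes to 16.5 kcal/mol at B3LYP-D3(BJ)/def2-SVP, 22.0 kcal/mol at M06-2X/6-311+G(d,p), 24.6 kcal/mol at ωB97X-D/6-311+G(d,p), 20.7 kcal/mol at ωB97X-D/def2-SVP and 24.3 kcal/mol at ωB97M-V/def2-TZVP.

I take the shifts one at a time, each against the method of the geometries. I begin with the first of the three.

Set against B3LYP-D3(BJ)/def2-SVP, M06-2X/6-311+G(d,p)//B3LYP-D3(BJ)/def2-SVP raises the barrier, counted from the separated molecules, by 5.5 kcal/mol; both barriers are in electronic energy in the gas phase.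

The second comes next.

Set against B3LYP-D3(BJ)/def2-SVP, ωB97X-D/6-311+G(d,p)//B3LYP-D3(BJ)/def2-SVP raises the barrier, counted from the separated molecules, by 8.1 kcal/mol; both barriers are in electronic energy in the gas phase.

Then the third.

Set against B3LYP-D3(BJ)/def2-SVP, ωB97X-D/def2-SVP//B3LYP-D3(BJ)/def2-SVP raises the barrier, counted from the separated molecules, by 4.2 kcal/mol; both barriers are in electronic energy in the gas phase.

The surroundings are my last question on the barrier. I put a continuum around the molecules, one solvent at a time, each with two models.

At B3LYP-D3(BJ)/def2-SVP, in electronic energy, a conductor-like polarizable continuum model of acetonitrile in place of the gas phase raises the barrier, counted from the separated molecules, by 2.9 kcal/mol. With the other model, at B3LYP-D3(BJ)/def2-SVP, in electronic energy, the SMD (solvation model based on density) continuum model of acetonitrile in place of the gas phase raises the barrier, counted from the separated molecules, by 2.4 kcal/mol.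

I move on to the second solvent.

At B3LYP-D3(BJ)/def2-SVP, in electronic energy, a conductor-like polarizable continuum model of toluene in place of the gas phase raises the barrier, counted from the separated molecules, by 1.7 kcal/mol. With the other model, at B3LYP-D3(BJ)/def2-SVP, in electronic energy, the SMD (solvation model based on density) continuum model of toluene in place of the gas phase raises the barrier, counted from the separated molecules, by 1.3 kcal/mol.

That leaves where the step leads.

The path has a reaction energy that comes to -88.5 kcal/mol in electronic energy between the minima at the two ends of the path at B3LYP-D3(BJ)/def2-SVP in the gas phase.

The step has a reaction energy that comes to -91.0 kcal/mol in electronic energy between the minima at the two ends of the path at ωB97M-V/def2-TZVP//B3LYP-D3(BJ)/def2-SVP in the gas phase.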